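Consider the reactant end of the path, where every bond stands as drawn, and take the step with labels on the reacting atoms: `CC(C)[n:7]1[n:3][c:1](-c2ccccc2)[o:9][c:8]1=O>>CC(C)[N-:7][N+:3]#[C:1]c1ccccc1.O=[C:8]=[O:9]`. The step drawn here, read from left to right, is a loss of carbon dioxide from a 1,3,4-oxadiazol-2(3H)-one to a nitrile imine.

The reactant `CC(C)[n:7]1[n:3][c:1](-c2ccccc2)[o:9][c:8]1=O` holds a five-membered ring of two nitrogens, two carbons and one oxygen. Going round it, C1 is bonded to N3, N3 to N7, N7 to C8, C8 to O9, and O9 to C1. C1 carries the phenyl group, N7 carries the isopropyl group, and C8 carries a carbonyl oxygen outside the ring. Two bonds break as drawn: C1-O9 and N7-C8. C8 departs with O9 and that carbonyl oxygen as `O=[C:8]=[O:9]`. The chain of C1, N3 and N7 remains as `CC(C)[N-:7][N+:3]#[C:1]c1ccccc1`, with a formal positive charge on N3 and a formal negative charge on N7. The phenyl group stays on C1 and the isopropyl group stays on N7. The drawn structures of the two products have a triple bond between C1 and N3 and a double bond between C8 and O9.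

For the energies that enter from here on, unless something else is named, an energy here is an electronic energy at B3LYP-D3(BJ)/def2-SVP in the gas phase, and a barrier is counted from the minimum at the reactant end of the path. For the bonds, bond orders are Wiberg bond orders in the IAO basis.

The two bonds to watch along the path are C1-O9 and N7-C8. 3% into the stretch of the path in which the bonds change, the electronic energy at B3LYP-D3(BJ)/def2-SVP in the gas phase stands at 14.7 kcal/mol above the minimum at the reactant end of the path; C1-O9 is 1.52 Å long (bond order 0.94), N7-C8 is 1.39 Å long (1.11).

Do C1-O9 and N7-C8 change together or one after the other? Along the path C1-O9 changes before N7-C8. The path has a single stage. Where along the stretch does each of them reach its midpoint? C1-O9 is half changed at 26% of the stretch of the path in which the bonds change, and N7-C8 is half changed at 56% of that stretch.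

How high does the path climb? The calculation gives a barrier in electronic energy above the minimum at the reactant end of the path at B3LYP-D3(BJ)/def2-SVP in the gas phase that comes to 54.3 kcal/mol. Beside it stands a barrier in electronic energy above the minimum at the reactant end of the path at ωB97M-V/def2-TZVP//B3LYP-D3(BJ)/def2-SVP in the gas phase that comes to 60.0 kcal/mol.

Where does the transition state lie? The transition state comes at 53% of the stretch of the path in which the bonds change, and judged by how far the bond changes have come, the transition state is late. Which of the two bonds has come further there? At the transition state, C1-O9 is further along than N7-C8.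

The same two bonds, C1-O9 and N7-C8, are the ones to read at the next point. 76% into the stretch of the path in which the bonds change, the electronic energy at B3LYP-D3(BJ)/def2-SVP in the gas phase stands at 52.3 kcal/mol above the minimum at the reactant end of the path; C1-O9 is 2.79 Å long (bond order 0.03), N7-C8 is 1.91 Å long (0.35). The point at 76% of that stretch is not the path's end: its energy stands 9.4 kcal/mol above the minimum at the product end of the path. Overall, the step has a 42.9 kcal/mol reaction energy in electronic energy between the minima at the two ends of the path at B3LYP-D3(BJ)/def2-SVP in the gas phase.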